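How high is the pass that separates the two molecules of this step?

The step as drawn is `C[C:3](=[S:6])[O:4][c:1]1cccc(-c2cccc(Cl)c2)c1>>C[C:3]([S:6][c:1]1cccc(-c2cccc(Cl)c2)c1)=[O:4]`. The step drawn here, read from left to right, is a 1,3 shift of an aryl group from oxygen to sulfur in O-aryl thiono compounds.

What do the structures demand? In the reactant, the ring carbon C1 is bonded to O4, O4 is bonded to C3, and C3 carries a methyl group and a double bond to S6. In the product, C1 is bonded to S6 and C3 holds the double bond to O4. So C1-S6 forms and C1-O4 breaks. Within the drawn chain, O4-C3 rises to a double bond and C3-S6 drops to a single bond.

Which groups stand near the reacting atoms? Both ring neighbours of C1 carry hydrogen. A second ring, bearing a chlorine atom, is attached meta to C1. The methyl group is the only group on C3 besides the two heteroatoms.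

How long are the two bonds at C1 once the aryl carbon stands between oxygen and sulfur? The reactant has a C1-O4 distance of 1.39 Å at the reactant end of the path. The product has a C1-S6 distance of 1.78 Å at the product end of the path. The transition state has 2.30 Å for C1-S6 and 1.87 Å for C1-O4 at the transition state.

How far has each bond come at that point? Here by bond order is meant the Wiberg bond order in the IAO basis, by charge the IAO charge, at B3LYP-D3(BJ)/def2-SVP. C1-S6 has covered 52% of the way to its product bond order at the transition state, and C1-O4 has covered 55% of the way to its product bond order. C1-O4 and C1-S6 are about equally far along at the transition state. The optimised structure has C1-S6 with a bond order of 0.54 at the transition state, beside C1-O4 with a bond order of 0.43. Around C3 the same structure has O4-C3 with a bond order of 1.49, beside C3-S6 with a bond order of 1.37.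

Where between reactant and product does this structure lie? This is a central transition state, and along the path the bonds change in one stage.

What happens to the charge on the two heteroatoms on the way there? S6 has a charge of -0.14 e on S6 at the reactant end of the path, and then a charge of -0.05 e on S6 at the transition state. O4 has a charge of -0.28 e on O4 at the reactant end of the path, and then a charge of -0.35 e on O4 at the transition state.

Now the height of the pass. In what comes here, energies are given in enthalpy at ωB97M-V/def2-TZVP//B3LYP-D3(BJ)/def2-SVP in the gas phase and a barrier is counted from the reactant at its lowest located minimum, unless something else is named. The calculation finds a barrier of 41.9 kcal/mol above the reactant at its lowest located minimum, in enthalpy at ωB97M-V/def2-TZVP//B3LYP-D3(BJ)/def2-SVP in the gas phase.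

And where does the step end? It closes with a -12.7 kcal/mol reaction energy between the reactant and the product, each at its lowest located minimum, in enthalpy at ωB97M-V/def2-TZVP//B3LYP-D3(BJ)/def2-SVP in the gas phase.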